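Take the drawing first, and look at which groups sit on the reacting atoms: `[CH2:1]=[O+:7][O-:3].CC(=O)O[CH:5]=[C:8](C)C>>CC(=O)O[C@H:5]1[O:3][O:7][CH2:1][C:8]1(C)C`.

The step drawn here, read from left to right, is a 1,3-dipolar cycloaddition of a carbonyl oxide to an alkene.

What do you have on the left? The first molecule, `[CH2:1]=[O+:7][O-:3]`, is the carbonyl oxide: a methylene end, C1, double-bonded to the middle atom O7, with the positive formal charge on O7 and the negative one on the terminal O3. The second molecule, `CC(=O)O[CH:5]=[C:8](C)C`, is the alkene, its double bond running between C5 and C8. What sits on those two carbons? C5 bears an acetoxy group and one hydrogen, and C8 bears two methyl groups. C1 carries two hydrogens and no other group.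

And on the right? The product, `CC(=O)O[C@H:5]1[O:3][O:7][CH2:1][C:8]1(C)C`, is a single molecule with a five-membered ring, and two of the ring's members are adjacent oxygens. Which bonds are new there? Two bonds form: C1-C8 joins the methylene end to the carbon with the two methyl groups, and O3-C5 joins the terminal oxygen to the carbon with the acetoxy group. What is lost? C1-O7 drops to a single bond, and C8-C5 drops to a single bond. The formal charges on O7 and O3 are gone as well. On the product side, C5 is drawn as a stereocentre.

Both reaction energies are taken between the separate, relaxed molecules of the two sides, the reactant side's energy being taken off the product side's; throughout this class two molecules become one; the geometries, the harmonic frequencies and the energies all come from one level, B3LYP-D3(BJ)/def2-SVP in the gas phase; 298.15 K, every species an ideal gas at 1 atm. This step's reaction energy is -69.6 kcal/mol in electronic energy and -51.3 kcal/mol in free energy: a correction of +18.3 kcal/mol. The entropy term alone comes to +14.8 kcal/mol: the product is one molecule where two moved and turned freely, and that motion is now vibration; the rest of the correction, +3.5 kcal/mol, is zero-point energy and thermal enthalpy. Whatever the class, over 22,021 computed steps in which two molecules become one, the largest with 28 non-hydrogen atoms, the median of the corrections is +18.1 kcal/mol and four in five fall between +16.1 kcal/mol and +19.7 kcal/mol; for a similar step of a class not counted here: add 18.1 kcal/mol to its electronic reaction energy; margin 2.0 kcal/mol. The margin is too narrow for some kinds of joining, though, whose correction is only about 15 kcal/mol. +17.9 kcal/mol is the median correction of 241 counted steps of this one class; four in five of them lie from +17.2 kcal/mol to +18.6 kcal/mol; this step lies inside that range. To estimate the reaction energy in free energy of a further step of this class, add 17.9 kcal/mol to its electronic reaction energy and allow 0.7 kcal/mol, as far as that range reaches from the median; it is the correction's spread that the margin measures: how accurate the reaction energy is at this level is another matter. On this step the coarser rule gives -51.5 kcal/mol against -51.3 kcal/mol computed: 0.2 kcal/mol apart, inside the coarser rule's margin of 2.0 kcal/mol. The class's rule, worked likewise: -69.6 kcal/mol plus 17.9 kcal/mol gives -51.7 kcal/mol, 0.4 kcal/mol from the computed -51.3 kcal/mol, inside the class's margin of 0.7 kcal/mol; the nearer estimate is the coarser one.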